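Bonds to be made and bonds to be broken: you read both off the atom labels of this reaction, `N[C:3](O)=[CH2:6].C[CH2:4][CH2:2]N>>C/[CH:4]=[CH:2]/N.N[CH:3](O)[CH3:6]`. Steps of two public data sets, computed anew, with the same pattern of forming, breaking and order-changing bonds between the same elements make up its class.

What are the two molecules on the left? One is an enol with an amino group on its enol carbon: its C3 carries an amino group and a hydroxyl group and no hydrogen, and its C6 is a methylene end, joined to C3 by the double bond. The other is propylamine, a saturated chain of three carbons. In that chain C2 carries the amino group and two hydrogens, one of them H2; its neighbour C4 carries the methyl group and two hydrogens, one of them H4.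

Which bonds must go? H4-C4 breaks and H2-C2 breaks, and these are carbon-hydrogen bonds on neighbouring carbons of the amine. Where do the two hydrogens land? C3-H4 forms at the carbon with the amino and hydroxyl groups, and C6-H2 forms at the methylene end. And the two carbon-carbon bonds? C2-C4 rises to a double bond, and C3-C6 drops to a single bond. The amino groups and the hydroxyl group stay where they are, on C2 and C3. At the saddle point the reacting atoms form a ring of six atoms: C3, C6, H2, C2, C4 and H4.

What is new on the right? One product is an enamine with a trans double bond between C4 and C2, and each of these carbons keeps one hydrogen. The other is a saturated amino alcohol, whose C3 now bears the former H4 and a methyl group completed by H2.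

Barriers from the separated molecules, in electronic energy, in the gas phase, on geometries optimised at B3LYP-D3(BJ)/def2-SVP. This step's barrier is 57.2 kcal/mol at B3LYP/def2-SVP and 51.1 kcal/mol at B3LYP-D3(BJ)/def2-SVP: it moves by -6.1 kcal/mol. Among the 71 steps of its class computed alike the median move is -5.7 kcal/mol; between -6.9 kcal/mol and -4.7 kcal/mol lie eight of ten: this step lies inside that span. The barrier at B3LYP/def2-SVP with the class's median added came within 1.2 kcal/mol of the barrier at B3LYP-D3(BJ)/def2-SVP in eight of ten or more of these steps: allow for as much on a next step of the class. On this step itself 57.2 kcal/mol with the median added gives 51.5 kcal/mol, 0.4 kcal/mol from the 51.1 kcal/mol at B3LYP-D3(BJ)/def2-SVP: within that allowance; with nothing added the two barriers lie 6.1 kcal/mol apart; this step is one of the 71 steps counted.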